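Question: for the step `CS[C:7]([O:5][CH2:3][C:8](c1ccccn1)=[CH2:2])=[S:9]>>CS[C:7](=[O:5])[S:9][CH2:2][C:8](c1ccccn1)=[CH2:3]`, how high is the barrier, how long are the two changing bonds at the transition state, and how far along does that transition state stand?

Seeing the structures, the forecaster reasoned that a carbon-oxygen double bond would replace a carbon-sulfur double bond and that a strong carbon-sulfur single bond would replace a weaker carbon-oxygen single bond to an allylic carbon, a mistaken ranking, since a carbon-oxygen single bond is normally stronger than a carbon-sulfur one. The forecaster concluded that so large a driving force should give an early transition state shifted toward the reactant side. It expected O5-C3 to be stretched beyond its normal length and S9-C2 to stay long, distant from its final value. It reasoned that the pyridyl group on C8 would stay conjugated with whichever double bond existed and would hardly change the barrier. It thought that the same group might stabilize a little positive charge on the allyl fragment as the oxygen departed, which is probably mistaken, since the group is electron-poor and sits on the middle carbon of that fragment. From these considerations the forecaster guessed a value for the barrier and one for each of the two lengths.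

As drawn, from left to right, this step is a concerted [3,3] rearrangement of an O-allylic thiono compound to the S-allylic thiolo compound.

The drawn reactant has a double bond from C7 to S9, and C7 also bears O5 and the methylthio group. O5 is joined to C3, C3 is joined to C8, and C8 bears the pyridyl group and a double bond to C2. From left to right, S9-C2 forms and O5-C3 breaks, while C7-O5 rises to a double bond, S9-C7 drops to a single bond, C3-C8 rises to a double bond and C8-C2 drops to a single bond. The reacting atoms S9, C7, O5, C3, C8 and C2 form a ring of six atoms at the saddle point, and they lie roughly as in the chair form of cyclohexane. Along the path the bonds change in one stage. The saddle point carries a single imaginary frequency of 388i cm-1.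

For the height of the step, barriers are counted from the reactant at its lowest located minimum; unless something else is named they are given in free energy (harmonic, 1 M), in the gas phase, at ωB97M-V/def2-TZVP//B3LYP-D3(BJ)/def2-SVP. The calculation gives a barrier in free energy (harmonic, 1 M) above the reactant at its lowest located minimum at ωB97M-V/def2-TZVP//B3LYP-D3(BJ)/def2-SVP in the gas phase that comes to 27.9 kcal/mol. The blind forecast of 26.0 kcal/mol for the barrier in free energy (harmonic, 1 M) above the reactant at its lowest located minimum at ωB97M-V/def2-TZVP//B3LYP-D3(BJ)/def2-SVP in the gas phase lies 1.9 kcal/mol under the calculated value and counts as a hit. The step as a whole comes with a reaction energy of -17.9 kcal/mol in free energy (harmonic, 1 M) between the separate, relaxed molecules of the two sides at ωB97M-V/def2-TZVP//B3LYP-D3(BJ)/def2-SVP in the gas phase.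

Next come the geometry and the bonding of the saddle point, and for these bond orders are Wiberg bond orders in the IAO basis and charges are IAO charges, at B3LYP-D3(BJ)/def2-SVP. For the breaking bond, the computed path has an O5-C3 distance of 1.44 Å at the reactant end of the path and an O5-C3 distance of 1.92 Å at the transition state. The forecast of 2.00 Å for O5-C3 is 0.08 Å longer than the calculated value and counts as a hit. For the forming bond, the computed path has an S9-C2 distance of 1.85 Å at the product end of the path and an S9-C2 distance of 2.57 Å at the transition state. The forecast of 2.65 Å for S9-C2 is 0.08 Å longer than the calculated value and counts as a hit.

How far along does the saddle point stand? The two bonds in question carry a bond order of 0.41 for O5-C3 and a bond order of 0.31 for S9-C2. Around C7 the ring has a bond order of 1.42 for C7-O5 and a bond order of 1.36 for S9-C7. Around C8 it has a bond order of 1.31 for C3-C8 and a bond order of 1.51 for C8-C2. O5-C3 has covered 54% of the way to its product bond order, and S9-C2 has covered 32% of the way to its product bond order. O5-C3 is further along than S9-C2 at the transition state. O5-C3 makes up 75% of the stretching of the two forming and breaking bonds in the imaginary mode, and S9-C2 makes up 25% of the stretching of the two forming and breaking bonds in the imaginary mode. On average the two forming and breaking bonds stand at 43% of their change in bond order at the transition state, with a synchronicity of 0.74 at the transition state. The blind forecast that the transition state would be early does not hold: the saddle point is central.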